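`C/[CH:1]=[N+:2](/C)[O-:6].CCOC[C:9]#[CH:4]>>CCOC[C:9]1=[CH:4][C@@H:1](C)[N:2](C)[O:6]1`

`C/[CH:1]=[N+:2](/C)[O-:6].COC(=O)OC[C:9]#[CH:4]>>COC(=O)OC[C:9]1=[CH:4][C@H:1](C)[N:2](C)[O:6]1`

The pair shown is made of two reactions of a single class: each time, from left to right as drawn, a 1,3-dipolar cycloaddition of a nitrone to an alkyne.

Both the ethoxy member and the methoxycarbonyloxy member have the same nitrone on the left-hand side: C1 carries a methyl group and one hydrogen and is double-bonded to N2, a positively charged nitrogen with a methyl group of its own and with the negatively charged O6 attached. The other molecule on each left-hand side is a terminal alkyne with the triple bond C4-C9, where C4 bears hydrogen and C9 bears a methylene carbon. Each right-hand side is one molecule with a five-membered ring of C1, N2, O6, C9 and C4, uncharged at N2 and O6. Two bonds are new in it, C1-C4 and O6-C9. Neither reaction loses a connection between two atoms: C1-N2 drops to a single bond, and C4-C9 drops to a double bond. The one group that changes is the substituent on the methylene carbon: an ethoxy group in the ethoxy member, a methoxycarbonyloxy group in the methoxycarbonyloxy member. It is attached through its own oxygen to that methylene carbon, so the group stands one carbon away from C9, whose bonds change, on the left-hand side and on the right-hand side alike.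

At neither level is a structure relaxed again: reactants and products stand as optimised at B3LYP-D3(BJ)/def2-SVP; a difference of 1.0 kcal/mol or less is too close to call; above that, the lower reaction energy is the more negative or less positive one; the reaction energies compared are electronic ones, for the gas phase; right-hand side less left-hand side, taken between the separate, relaxed molecules of the two sides: that is either member's reaction energy.

Taken at B3LYP-D3(BJ)/def2-SVP, the reaction energy is -49.5 kcal/mol in the ethoxy member's case and -51.2 kcal/mol in the methoxycarbonyloxy member's; the two differ by 1.7 kcal/mol, with the methoxycarbonyloxy member the lower.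

For the reaction energy at ωB97M-V/def2-TZVP the calculation returns -49.5 kcal/mol for the ethoxy member and -51.1 kcal/mol for the methoxycarbonyloxy member; the two differ by 1.6 kcal/mol, with the methoxycarbonyloxy member the lower.

The difference, the methoxycarbonyloxy member's reaction energy less the ethoxy member's, is what a formal exchange would cost or give: the methoxycarbonyloxy member's reaction forwards together with the ethoxy member's backwards.

On going from B3LYP-D3(BJ)/def2-SVP to ωB97M-V/def2-TZVP the reaction energy of the ethoxy member shifts by 0.0 kcal/mol, the one of the methoxycarbonyloxy member by +0.1 kcal/mol; the difference was -1.7 kcal/mol and becomes -1.6 kcal/mol: a change of 0.1 kcal/mol.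

Within the class (474 counted pairs from 451 reactions), 0.7 kcal/mol is the median size of a difference's change, 1.0 kcal/mol that of a reaction energy's shift; in eight pairs out of ten the change is 1.9 kcal/mol or less; for the 310 pairs that can be ranked at B3LYP-D3(BJ)/def2-SVP, the ranking at ωB97M-V/def2-TZVP is the same in 280, reversed in 1 and too close to call in 29; the pairs counted for the class include this pair.

If a further pair from the class is to be judged, the difference at B3LYP-D3(BJ)/def2-SVP is kept as the estimate at ωB97M-V/def2-TZVP, with 1.9 kcal/mol either way covering eight cases out of ten; the ranking is kept in 280 of 310 ranked pairs; single reaction energies are shifted more, but less than twice as much: 1.0 kcal/mol against 0.7 kcal/mol in the median; agreement between the two settings is counted; the accuracy of either level is a separate matter.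

In this pair the difference changes by 0.1 kcal/mol, within the rule's 1.9 kcal/mol; and the methoxycarbonyloxy member keeps the lower reaction energy from B3LYP-D3(BJ)/def2-SVP to ωB97M-V/def2-TZVP.

How often such an estimate holds was counted on some computed cases of the class; for further cases it may hold less often.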